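`C[C:5]1=[C:6](O)C=[CH:2][C:7]1=O`

Let us begin with the bonds, because you can read them straight off the drawings. One bond has to be made, C6-C2, and it forms across the ring. One bond has to go, C7-C2, and it breaks. The starting material is `C[C:5]1=[C:6](O)C=[CH:2][C:7]1=O`, a ring of five carbons. In it C7 is the carbonyl carbon and is joined to C2 on one side and to C5 on the other. C5 carries the methyl group. C6 carries the hydroxyl group and is drawn with a double bond to C5. Between C6 and C2 stands one further ring carbon, which is double-bonded to C2.

What comes out? The product is `C[C:5](=[C:7]=O)[C:6]1(O)C=[CH:2]1`. The new link joins C6, that unlabelled carbon and C2 into a ring of three carbons, so the ring of five is gone. C7 has let go of C2 and now hangs on C5 alone, as the middle atom of a chain that runs from C5 through C7 to oxygen with two double bonds. In the drawings C7-C5 rises to a double bond, and C6-C5 drops to a single bond.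

Which atoms take part in the reshuffling? They are C2, C6, C5 and C7, and at the transition state they form a ring of four atoms.

Now the questions you want answered as we walk along the path. Do the making and the breaking go hand in hand, or one after the other? Where on the path does the transition state stand? How high is the climb?

Two conventions come in here, and then we walk. On the bonding, by bond order is meant the Wiberg bond order in the IAO basis, by charge the IAO charge. On the energies, what follows is electronic energy at B3LYP-D3(BJ)/def2-SVP in the gas phase wherever nothing else is named, with each barrier counted from the minimum at the reactant end of the path.

Start near the reactant end and keep your eye on the two distances from C2, one to C7 and one to C6. The calculation gives that at 4% of the stretch of the path in which the bonds change the electronic energy at B3LYP-D3(BJ)/def2-SVP in the gas phase is 24.3 kcal/mol above the minimum at the reactant end of the path, with C6-C2 at 2.23 Å (bond order 0.02), C7-C2 at 1.73 Å (0.85).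

What is there to look at next? Go to the other end of the stretch and put the same two distances side by side again. There, the calculation gives that at 98% of that stretch the energy is 66.4 kcal/mol, with C6-C2 at 1.59 Å (bond order 0.87), C7-C2 at 2.61 Å (0.03).

Compare the two stations for yourself, entry by entry.

Where is the top between them? The calculation finds that the transition state lies at 71% of the stretch of the path in which the bonds change.

How high is it? The climb comes out of the calculation as a barrier of 79.1 kcal/mol in electronic energy above the minimum at the reactant end of the path at B3LYP-D3(BJ)/def2-SVP in the gas phase. With the second method on the same geometries, the calculation gives a barrier of 78.6 kcal/mol in electronic energy above the minimum at the reactant end of the path at ωB97M-V/def2-TZVP//B3LYP-D3(BJ)/def2-SVP in the gas phase.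

That leaves the question of sequence. According to the calculation, along the path C6-C2 lags behind C7-C2.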